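Student: Here is the step I cannot read: `Oc1c[c:9]c(OC[CH:5]=[CH2:6])cc1[C@]1(c2ccccc2)C[C@H]2CC[C@@H]1C2>>Oc1c[c:9]2c(cc1[C@]1(c3ccccc3)C[C@H]3CC[C@@H]1C3)OC[C@@H:5]2[CH2:6]`. Where do I begin?

Tutor: Begin with one question: how close do C9 and C5 stand at the saddle point? Take the left side. C9 is a carbon of the benzene ring, it carries no hydrogen, and it is the radical centre as drawn. Its neighbour on one side bears the oxygen of the allyl ether, and that oxygen is joined through a methylene carbon to C5, which is double-bonded to the terminal C6. Now the right side. C5 and C9 are bonded, a new ring closes through that oxygen, and C6 is a methylene end with the unpaired electron. So one bond forms, C5-C9, and no bond on the drawing breaks. C6-C5 drops to a single bond. Elsewhere, the same benzene ring carries a hydroxyl group and, opposite C9, a quaternary carbon with a phenyl group and a bicyclic frame. The step is a closure of a five-membered ring by an aryl radical on an allyl group.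

Two things are open. How far apart are C5 and C9 at the transition state? And how long is C6-C5 there, set beside its length on each side of the drawing? The double bond of the drawing comes out as a C6-C5 distance of 1.32 Å at the reactant end. The computed structures then give C5-C9 of length 2.30 Å at the saddle point and a C6-C5 distance of 1.34 Å at the saddle. On the right of the drawing the two stand at a C5-C9 distance of 1.52 Å at the path's product end and a C6-C5 distance of 1.48 Å at the end of the path.

How high is the climb, and what separates the two sides? The source of both geometries and energies is OrbMol v2, which is a neural network potential. As for the energies, counting starts at the path's first minimum, with gas-phase free energy (298 K and 1 atm, low modes after Grimme). This step has a barrier of 3.2 kcal/mol. It carries a -33.0 kcal/mol reaction energy, between the minima at either end. The path was traced from one initial conformer. The potential approximates ωB97M-V/def2-TZVPD.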